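The bonds to be made and broken can be read by their atom labels in `CC(=O)OCc1ccc(/[N:4]=[C:6](\C)[N:2]=[N+:8]=[N-:9])cc1>>CC(=O)OCc1ccc(-[n:4]2[c:6](C)[n:2][n:8][n:9]2)cc1`.

The step drawn here, read from left to right, is an azide-tetrazole ring closure.

I start with what has to be made. N4-N9 forms, and it is the one new bond of the step. It joins N9, the terminal nitrogen of the azide, to N4, the imine nitrogen. Nothing on the list of changes breaks outright: each atom of the chain keeps the neighbours it had in the reactant and gains no others, apart from that one new link between N4 and N9. The remaining work is a change of bond orders along the chain. N4-C6 is drawn as a double bond in the reactant and drops to a single bond in a plain drawing of the product. C6-N2 is drawn as a single bond in the reactant and rises to a double bond in that same drawing, while N2-N8 drops from a double bond to a single bond. N8-N9 is double both in the reactant and in that drawing of the product, but by its computed bond order it also belongs on the list of changes; it is the link to the terminal nitrogen, and it carries the formal charges of the azide at its two ends.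

Now the two molecules. The reactant is an imidoyl azide, an open chain that runs from N4 through C6, N2 and N8 to N9. The product is a tetrazole. Its ring has five members, four nitrogens and one carbon, and it is drawn with no formal charges.

Then the groups on the reacting atoms. N4 carries a benzene ring, in the reactant and in the product alike. C6 carries a methyl group, also on both sides of the arrow. N2, N8 and N9 carry no substituents at all; they are the three nitrogens of the azide group, which stands on C6 in the reactant. Across the benzene ring from N4, in the para position, stands an acetoxymethyl group: a methylene carbon bonded to the ring and to the oxygen of an acetate ester. None of its atoms bears a label. In the reactant N8 bears the formal plus charge and N9 the formal minus charge.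

At B3LYP-D3(BJ)/def2-SVP in the gas phase: electronic energies, counted from the minimum at the reactant end of the path; a bond's progress is the share made of its change in Wiberg bond order between the path's two ends.

14.2 kcal/mol up to the saddle point, -11.8 kcal/mol from end to end of the path.

The saddle point has N4-N9 at 2.16 Å (bond order 0.33).

The forming bond has come 25% of its way at the saddle point; the 382 steps of its class computed alike show a median of 36%, eight of ten between 23% and 39%: this step lies inside that span.

Halved at the median of their reaction energies, +0.9 kcal/mol, these steps show a median of 25% at the saddle points of the half with the lower reaction energies and of 38% in the other half: in this class the bonds have come less far at the saddle points of the steps with the lower reaction energies; this step is of the half with the lower reaction energies.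

Beside two other classes computed alike, from the most downhill on, each with its median reaction energy and the median of how far the bonds have come at its saddle points: 145 steps of the kind a 1,3-dipolar cycloaddition of an azide to an alkyne: -66.6 kcal/mol, 22%; 415 steps of the kind a 1,3-dipolar cycloaddition of a nitrone to an alkene: -20.9 kcal/mol, 39%; this step's own class, 382 steps: +0.9 kcal/mol, 36%.

On a next step of this step's class allow for 13 points to either side of the class's median: eight of ten or more of its steps lie within that; less far the lower that next step's reaction energy. At the more reliable ωB97M-V/def2-TZVP the median reaction energy for this step's class would be about -5 kcal/mol in place of +0.9 kcal/mol, so over half of the steps counted for it are downhill, not uphill.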